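For the step `C(c1c(c2c(cc(C)oc2=O)cc1O)O)(Oc1c(OC[CH:9]=[CH2:4])[c:6]c(cc1C(OC)=O)OC)=O>>c1c(OC)[c:6]2c(c(c1C(=O)OC)OC(=O)c1c(cc3cc(C)oc(=O)c3c1O)O)OC[CH:9][CH2:4]2`, which bonds change, how long are they at the transition state, how large is the barrier, and what is the energy balance of the step?

C4-C6 forms, and C4-C9 drops to a single bond. The change drawn is a closure of a six-membered ring by an aryl radical at an allyl group. C6 is the ring carbon drawn with an open valence and without a hydrogen. One of its ring neighbours carries the methoxy group, and the other carries the allyl oxygen. That oxygen is bonded to a methylene group, which is bonded to C9, and C9 is joined by the double bond to C4, the methylene end of the allyl group. The new bond therefore joins C6 to the outer alkene carbon, and in the product the open valence is drawn on C9. Neither the ester group nor the acyloxy group stands on a ring neighbour of C6.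

What do the two bonds look like in the drawn species, and how far apart are C4 and C6 in the transition structure? The double bond appears as C4-C9 at 1.32 Å in the path's first minimum. The calculation then has C4-C6 of length 2.35 Å at the saddle point, beside C4-C9 of length 1.34 Å at the saddle. The closed ring carries C4-C6 of length 1.51 Å at the product end of the path, with C4-C9 measuring 1.48 Å at the path's end.

How high is the barrier to this closure? Behind energies and geometries stands OrbMol v2, which is a neural network potential. Here barriers count from the path's first minimum, as gas-phase electronic energy. The closure has a barrier of 3.6 kcal/mol. And what is the energy balance of the step? The closure comes with a reaction energy that comes to -42.9 kcal/mol between the minima at either end. One starting conformer lies behind the barrier. The potential mimics ωB97M-V/def2-TZVPD.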